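Two bonds have to be made and two broken in `[H]/[N:4]=[CH:6]\C.C=[CH:9][C:5](C)(C)[NH2:2]>>C[C:5](C)=[NH:2].C=[CH:9][CH:6](C)[NH2:4]`. C9-C6 forms and H2-N4 forms; C5-C9 breaks and N2-H2 breaks. C5-N2 rises to a double bond, and C6-N4 drops to a single bond.

What moves where? On the left, N2 is an amino nitrogen on C5, and C5 also bears two methyl groups and, through C9, the ethenyl group. N4 is doubly bonded to C6, which carries one methyl group. The ethenyl group passes from C5 to C6, and H2 passes from N2 to N4. At the saddle point the reacting atoms form a ring of six atoms: C5, C9, C6, N4, H2 and N2.

Where was that saddle point found? Its geometry and those of the minima on both sides were optimised at B3LYP-D3(BJ)/def2-SVP, and every other level here is a single point on those geometries. Two questions are open. How high is the barrier at the geometry's own level, and what is the reaction energy? And how far do these numbers differ from level to level?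

Unless something else is named, an energy here is an electronic energy at B3LYP-D3(BJ)/def2-SVP in the gas phase, and a barrier is counted from the separated molecules. For this step the calculation arrives at a barrier in electronic energy above the separated molecules at B3LYP-D3(BJ)/def2-SVP in the gas phase that comes to 51.9 kcal/mol. Across the whole reaction it yields a reaction energy of -3.5 kcal/mol in electronic energy between the separate, relaxed molecules of the two sides at B3LYP-D3(BJ)/def2-SVP in the gas phase.

What do the two numbers become when the dispersion term is taken out of this functional? Single points on those geometries bring a barrier in electronic energy above the separated molecules at B3LYP/def2-SVP//B3LYP-D3(BJ)/def2-SVP in the gas phase that comes to 59.8 kcal/mol. For the two sides they bring a reaction energy of -4.6 kcal/mol in electronic energy between the separate, relaxed molecules of the two sides at B3LYP/def2-SVP//B3LYP-D3(BJ)/def2-SVP in the gas phase. At B3LYP-D3(BJ)/def2-SVP, in electronic energy, the D3(BJ) dispersion term lowers the barrier, counted from the separated molecules, by 7.9 kcal/mol.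

There remains a level with another functional and another basis set. How high does the saddle point stand there? Single points on the same geometries deliver a barrier in electronic energy above the separated molecules at ωB97M-V/def2-TZVP//B3LYP-D3(BJ)/def2-SVP in the gas phase that comes to 64.4 kcal/mol. For the two sides they deliver a reaction energy of -2.9 kcal/mol in electronic energy between the separate, relaxed molecules of the two sides at ωB97M-V/def2-TZVP//B3LYP-D3(BJ)/def2-SVP in the gas phase. Going from B3LYP-D3(BJ)/def2-SVP to ωB97M-V/def2-TZVP//B3LYP-D3(BJ)/def2-SVP, in electronic energy in the gas phase, raises the barrier, counted from the separated molecules, by 12.5 kcal/mol.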